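`O=[C:9]1[CH2:5][C@H:8](c2ccncc2)[O:4]1`

You asked: if the group on C8 of this ring changes from 4-pyridyl to cyclopropyl, what happens to the barrier for losing carbon dioxide?

Let us begin with what the drawing tells us, before any energy comes in. The 4-pyridyl member is `O=[C:9]1[CH2:5][C@H:8](c2ccncc2)[O:4]1` and the cyclopropyl member is `O=[C:9]1[CH2:5][C@@H:8](C2CC2)[O:4]1`. Both are four-membered cyclic esters. C9 is the carbonyl carbon, bonded to the ring oxygen O4 and to the methylene carbon C5, and C8 links C5 to O4. C8 also carries a hydrogen and the group that varies. The reaction of the 4-pyridyl member is drawn as `O=[C:9]1[CH2:5][C@H:8](c2ccncc2)[O:4]1>>O=[C:9]=[O:4].c1cc([CH:8]=[CH2:5])ccn1`. C5-C9 breaks and C8-O4 breaks, and the fragments are carbon dioxide and an alkene. The same two bonds break in the cyclopropyl member. So the group we changed sits directly on C8, one of the atoms whose bond breaks.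

What could one foresee from the structures alone? The forecaster reasoned that the carbon-oxygen bond at C8 would stretch first and that C8 would take on positive character. It reasoned that the barrier would depend mainly on how well the group on C8 could stabilise that charge. The forecaster judged that a cyclopropyl group would do this well through its bent ring bonds. It expected a 4-pyridyl ring to give weak help, with its nitrogen pulling density away. The forecaster concluded that the cyclopropyl member should have the lower barrier, and it guessed the size of the gap.

For the numbers, what follows is electronic energy at ωB97M-V/def2-TZVP on geometries from B3LYP-D3(BJ)/def2-SVP in the gas phase wherever nothing else is named, with each barrier counted from the reactant at its lowest located minimum. On the order of the two barriers, the blind forecast that the cyclopropyl member would have the lower barrier holds: the barrier in electronic energy above the reactant at its lowest located minimum at ωB97M-V/def2-TZVP//B3LYP-D3(BJ)/def2-SVP in the gas phase for the 4-pyridyl member, 42.0 kcal/mol, is higher than that for the cyclopropyl member, 37.9 kcal/mol. The blind forecast of 3.0 kcal/mol for the gap by which the cyclopropyl member would lie below the other, both barriers taken in electronic energy above the reactant at its lowest located minimum at ωB97M-V/def2-TZVP//B3LYP-D3(BJ)/def2-SVP in the gas phase, came out 1.1 kcal/mol too small, which counts as a hit. In the calculation, the barrier in electronic energy above the reactant at its lowest located minimum at ωB97M-V/def2-TZVP//B3LYP-D3(BJ)/def2-SVP in the gas phase of the cyclopropyl member lies 4.1 kcal/mol below that of the 4-pyridyl member.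

Now look at the two transition states, one bond at a time. The bond orders are of Wiberg's kind, in the IAO basis, at B3LYP-D3(BJ)/def2-SVP. Start with C8-O4, the bond at the atom that carries the varied group, and set it beside C5-C9. At the transition state of the 4-pyridyl member, C8-O4 is further along than C5-C9. Turning to the other ring, C8-O4 is further along than C5-C9 at the transition state of the cyclopropyl member. Comparing the two saddle points bond by bond, the two members are about the same in the C5-C9 distance, the C8-O4 distance, the mean share of their change in bond order that the two breaking bonds have made and the synchronicity, all at the transition state. Along the path, the transition state is central in both members.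

The step ends with carbon dioxide and the alkene apart. For these products, the reaction energy in electronic energy between the separate, relaxed molecules of the two sides at ωB97M-V/def2-TZVP//B3LYP-D3(BJ)/def2-SVP in the gas phase for the cyclopropyl member, -7.4 kcal/mol, is higher than that for the 4-pyridyl member, -10.2 kcal/mol. Finally, the method used to optimise the geometries has its own barriers, and the barrier in electronic energy above the reactant at its lowest located minimum at B3LYP-D3(BJ)/def2-SVP in the gas phase for the cyclopropyl member, 33.3 kcal/mol, is lower than that for the 4-pyridyl member, 35.2 kcal/mol.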